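A forecaster given the two structures, the bonds that change, the level of theory and the medium can read off connectivity and groups, yet holds no number from the calculation: no energy, no distance, no bond order. The reaction as drawn is `Fc1c(F)c(F)c([N:6]=[N+:7]=[N-:5])c(F)c1F.C[C:2](CC#N)=[CH2:1]>>C[C@:2]1(CC#N)[N:6](c2c(F)c(F)c(F)c(F)c2F)[N:7]=[N:5][CH2:1]1`. As drawn, from left to right, this step is a 1,3-dipolar cycloaddition of an azide to an alkene. Of the two molecules, partner A is `[N-:5]=[N+:7]=[N:6]c1c(F)c(F)c(F)c(F)c1F`, which bears N5, N6 and N7, and partner B is `[CH2:1]=[C:2](C)CC#N`, which bears C1 and C2. In partner A the chain N6, N7, N5 hangs from a pentafluorophenyl ring through N6, and N5 is the open end. In partner B, C1 is a terminal methylene and C2 carries a methyl group and a cyanomethyl group. Two bonds form, N6-C2 and N5-C1, and the drawn product is a five-membered ring of three nitrogens and two carbons. N6-N7 and C2-C1 each drop to a single bond.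

The forecaster reasoned that the pentafluorophenyl ring would lower the frontier orbitals of the azide and make it a rather electrophilic dipole. It judged that the inductive pull of the cyano group and the two groups on C2 would leave the alkene only modestly activated. From that pairing the forecaster inferred the height of the barrier. The forecaster reasoned that N6-C2 would stay the longer of the two forming bonds at the transition state, because the groups on C2 would press on the approaching nitrogen and the aryl-bearing N6 would be the less reactive end of the azide. The forecaster expected N5-C1 to be the shorter, with C1 open to the azide. The forecaster concluded that the transition state would be central, because both bonds would still be above their final single-bond lengths and the alkene would be only partly pyramidalized.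

The optimised transition state has an N6-C2 distance of 2.22 Å at the transition state. The forecast of 2.40 Å for N6-C2 came out 0.18 Å too long. The other forming bond appears in the same structure with an N5-C1 distance of 2.02 Å. The forecast of 2.10 Å for N5-C1 came out 0.08 Å too long, which counts as a hit. The ring of the product has an N6-C2 distance of 1.48 Å at the product end of the path and an N5-C1 distance of 1.47 Å.

Distances leave open how much bonding has changed. The bond orders are of Wiberg's kind, in the IAO basis and the charges are IAO charges, at B3LYP-D3(BJ)/def2-SVP. In those terms the saddle point carries an N6-C2 bond order of 0.29 at the transition state and an N5-C1 bond order of 0.44. The bonds inherited from the two partners stand at an N6-N7 bond order of 1.34, a C2-C1 bond order of 1.47 and an N5-N7 bond order of 2.08. Counted as progress, N6-C2 has covered 31% of the way to its product bond order, and N5-C1 has covered 44% of the way to its product bond order. The two forming bonds have made 37% of their change in bond order on average. The blind forecast that the transition state would be central does not hold: this is an early transition state. Along the path the bonds change in one stage. Charge passes between the partners at this point: partner A has taken up 0.12 e of charge at the transition state, and partner B has given up 0.12 e of charge at the transition state. At the methylene end the path starts with C1 with a charge of -0.31 e at the reactant end of the path and reaches C1 with a charge of -0.28 e at the transition state.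

Turning to energy, unless the sentence names something else, read every energy as electronic energy at ωB97X-D/def2-TZVP on geometries from B3LYP-D3(BJ)/def2-SVP in the gas phase and every barrier as measured from the separated molecules. The two sides of the step lie apart by a -28.3 kcal/mol reaction energy at ωB97X-D/def2-TZVP//B3LYP-D3(BJ)/def2-SVP in the gas phase, in electronic energy, between the separate, relaxed molecules of the two sides. Energy spent on the partners themselves comes next: the electronic distortion energy of partner A at B3LYP-D3(BJ)/def2-SVP in the gas phase, 23.9 kcal/mol, is larger than that of partner B, 10.4 kcal/mol. Against this stands an electronic interaction energy of -24.4 kcal/mol between the two distorted partners at the transition state at B3LYP-D3(BJ)/def2-SVP in the gas phase. The 23.9 kcal/mol of electronic energy to distort partner A, the 10.4 kcal/mol of electronic energy to distort partner B and the electronic interaction energy of -24.4 kcal/mol between them add up to the barrier of 9.9 kcal/mol in electronic energy above the separated molecules at B3LYP-D3(BJ)/def2-SVP in the gas phase. The step as a whole then carries a barrier of 19.8 kcal/mol at ωB97X-D/def2-TZVP//B3LYP-D3(BJ)/def2-SVP in the gas phase, in electronic energy, above the separated molecules. The blind forecast of 23.0 kcal/mol for the barrier in electronic energy above the separated molecules at ωB97X-D/def2-TZVP//B3LYP-D3(BJ)/def2-SVP in the gas phase came out 3.2 kcal/mol too high.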